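How high is the barrier to turning the amide bond in this molecule? The answer begins with the drawing: `O=C1S[C@@H](Cc2ccc(OC[CH2:5][N:8]([C:4](=[O:3])[CH3:6])[c:7]3nccc[n:2]3)cc2)C(=O)[NH:1]1`. No bond forms or breaks: this is a turn about the carbon-nitrogen bond in an N-aryl amide. The moving part is C4-N8: C4 carries the carbonyl oxygen O3 and the methyl carbon C6, while N8 carries the chain carbon C5 and C7, the pyrimidine carbon between the ring nitrogens. The chain runs from C5 through an ether oxygen to a benzene ring and on to a thiazolidinedione ring, whose ring nitrogen bears H1. The neural network potential OrbMol v2 gave both energies and geometries.

A forecast came first, made from the drawing, the kind of step and a note on the starting form, with no number in view; it held that C4-N8 had partial double-bond character from donation of the nitrogen lone pair into the carbonyl, and that the barrier was essentially the loss of this donation, modified by the neighbours. The pyrimidine ring, attached at C7, was judged strongly electron-poor and a competitor for the same lone pair, which left the amide donation weaker than in a simple dialkyl amide. At the saddle, the forecaster reasoned, N8 would pyramidalise slightly and turn its lone pair toward the ring, recovering part of the lost donation and stabilising the transition state. The start mattered too: with C7 beside O3, the ring nitrogens and the carbonyl oxygen repelled each other, which twisted the ring or left the form strained and probably not much favoured over the end form, where C5 lay beside O3 and the ring lay beside the methyl C6. That raised ground state trimmed the barrier further, and the crowded tertiary nitrogen, with its ring and flexible chain, gave up similar strain at the saddle. The forecaster therefore placed the barrier well below that of a plain tertiary amide in the gas phase and made the axis at the saddle a nearly single bond.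

The calculation supplies the figures. Energies are gas-phase electronic energy, measured from the first minimum, if nothing else is said. The rotation requires a climb of 9.6 kcal/mol in electronic energy to the saddle point. The path began from a single starting conformer. The same path carries 8.5 kcal/mol as the free energy of activation at 298 K and one atmosphere (low modes treated after Grimme). End minus start comes to 0.6 kcal/mol in electronic energy, and the two count as level. In free energy at 298 K, end minus start is 0.4 kcal/mol. For the barrier in electronic energy the guess came to 12.5 kcal/mol, 2.9 kcal/mol too high. OrbMol v2 approximates ωB97M-V in def2-TZVPD. The geometry follows the same three points. The side of O3 is held by C7 in the first minimum and by C5 in the second minimum. The dihedral angle O3-C4-N8-C5 goes from about -160° in the first minimum to 95° in the transition structure and to about 20° in the second minimum. The torsion angle O3-C4-N8-C7 is about 10° in the first minimum, -83° at the saddle point and about -165° in the second minimum. The bonds at the carbonyl carbon come next. At the transition state C4-N8 measures 1.45 Å; it is 1.40 Å in the first minimum and 1.41 Å in the second minimum. For the axis at the saddle point the guess, 1.45 Å, equals what was computed. C4-O3 is 1.21 Å in the first minimum, 1.19 Å in the transition state and 1.21 Å in the second minimum. At the transition state C4-C6 is 1.50 Å; it is 1.51 Å in the first minimum and 1.51 Å in the second minimum. The nitrogen and the pyrimidine ring follow. The angle sum at N8 goes from 359° in the first minimum to about 360° at the saddle point and to 360° in the second minimum. N8 thus stays flat at the saddle, so the guess that it would pyramidalise slightly did not hold. The tilt about N8-C7, counted from flat, goes from about 30° in the first minimum to about 0° in the transition state and to about 25° in the second minimum. The far ring enters through H1 on its ring nitrogen. The contact H1···O3 goes from 2.1 Å through 2.8 Å at the saddle to 4.3 Å. Just one of the two ways over the top was followed.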